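At the reactant end of the path, before any bond has started to change, the azine and the alkene are two separate molecules. The step as drawn is `c1ccc(-[c:3]2[n:1][cH:9][cH:7][n:8][n:5]2)cc1.CS[CH:4]=[CH2:11]>>CS[C@H:4]1[C@@H:7]2[CH:9]=[N:1][C@@:3](c3ccccc3)([N:5]=[N:8]2)[CH2:11]1`. As drawn, from left to right, this step is a Diels-Alder reaction of an azine with an alkene.

What is the azine? It is a six-membered ring that runs C3, N1, C9, C7, N8, N5, with N5 bonded back to C3. Three of its six ring atoms are nitrogen: N1, N5 and N8, of which N5 and N8 are neighbours. C3 stands between N1 and N5 and carries a phenyl group. C9 and C7 are neighbouring carbons, each with one hydrogen; C9 is bonded to N1, and C7 to N8.

What is the alkene? It has one carbon-carbon double bond, C11-C4. C4 carries one hydrogen and a methylthio group, whose sulfur is bonded directly to C4. C11 is a methylene end with two hydrogens.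

Which atoms meet? C3 and C7 stand opposite each other in the ring, with two ring atoms between them on either side. C3-C11 forms, joining the carbon that bears the phenyl group to the methylene end. C7-C4 forms, joining the ring carbon that bears a hydrogen to the carbon that bears the methylthio group. These two are the bonds that form, and no bond breaks in this step.

What happens to the bonds already there? C11-C4 drops to a single bond. In the ring, C3-N1, C3-N5, N8-C7 and C9-C7 each drop to a single bond. N5-N8 rises to a double bond, and N1-C9 rises to a double bond.

What does the product look like? It is one bicyclic molecule that holds every atom of the two reactants. C3 and C7 are its bridgeheads, and three bridges of two atoms each link them: N1 and C9, N5 and N8, C11 and C4. Any two of these bridges, with the bridgeheads, make a six-membered ring. C3 now has four neighbours: the phenyl group, N1, N5 and C11. C7 has its hydrogen, C9, N8 and C4. C4 keeps its methylthio group and its hydrogen and stands between C7 and C11.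

One question remains: how far have the two forming bonds come at the saddle point, and where does that place this step among its like?

At B3LYP-D3(BJ)/def2-SVP in the gas phase: electronic energies, counted from the complex of the two partners; a bond's progress is the share made of its change in Wiberg bond order between the path's two ends. The step has a barrier of 27.4 kcal/mol and a reaction energy of +0.5 kcal/mol. The saddle point in numbers: C3-C11 2.03 Å (bond order 0.47) and C7-C4 2.16 Å (bond order 0.39). The 210 steps of its class, computed alike, have a median of 42% for how far the two forming bonds have come at the saddle point, and eight of ten lie between 39% and 44%; here it is 46% on the mean: this step lies over the upper end of that span. Cut in two at their median reaction energy, -7.0 kcal/mol, these steps part so: the more downhill half has its saddle points at a median of 41%, the other half at 43%: in this class the bonds have come less far at the saddle points of the more downhill steps; this step is of the less downhill half. Three classes, computed alike and ordered by their median reaction energies, each with that median and, behind it, the median of how far the bonds have come at its saddle points: 158 steps of the kind a 1,3-dipolar cycloaddition of an azimine to an alkyne: -51.5 kcal/mol, 30%; 195 steps of the kind a rearrangement of an isocyanide to a nitrile: -19.3 kcal/mol, 61%; this step's own class, 210 steps: -7.0 kcal/mol, 42%. In this step's class the bonds have come within 3 points of the class's median in eight of ten or more of the steps: so much to allow for on a next step of the class; less far the more downhill that next step is. On the same geometries the more reliable ωB97M-V/def2-TZVP gives this step a reaction energy of -7.1 kcal/mol. In electronic energy the step is therefore downhill, not uphill. At ωB97M-V/def2-TZVP the median reaction energy for this step's class would be about -13 kcal/mol in place of -7.0 kcal/mol.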